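The bonds to be made and broken carry these labels: `CCC[CH2:6][CH2:4][N+:1](C)(C)[CH2-:9]>>C[N:1](C)[CH3:9].CCC[CH:6]=[CH2:4]`. As drawn, from left to right, this step is an alpha',beta elimination of a free ammonium ylide over five centres, the ylide carbon taking the beta hydrogen, giving an alkene and a tertiary amine. On the left stands one molecule, `[CH2-:9][N+:1](C)(C)[CH2:4][CH2:6]CCC`. N1 carries the formal plus charge and four carbons: two methyl groups, C9 and C4. C9 is a methylene carbon with the formal minus charge, and N1 is its only neighbour among the heavy atoms. C4 is the end of a straight chain of five carbons. Its neighbour C6 is a methylene carbon bearing H6, a second hydrogen and a propyl group. That makes one bond to make, H6-C9, and two to break, H6-C6 and C4-N1. On the right stand two neutral molecules. One is trimethylamine, `C[N:1](C)[CH3:9]`, where C9 is now a methyl group and N1 has lost its charge. The other is the alkene `[CH2:4]=[CH:6]CCC`. C6-C4 rises to a double bond there, with C4 a terminal methylene and C6 bearing one hydrogen. Harmonic frequencies, geometries and energies all come from B3LYP-D3(BJ)/def2-SVP; an ideal gas, 1 atm, 298.15 K; both barriers are heights above the reactant at its lowest located minimum; throughout this class one molecule passes through the saddle point. The Gibbs free energy of activation is the electronic barrier plus the changes in zero-point energy and thermal enthalpy, plus the entropy term, which is minus the temperature times the change in entropy. In electronic energy the barrier is 6.6 kcal/mol, in free energy 5.0 kcal/mol: this step's correction comes to -1.6 kcal/mol. Four in five of 35 counted steps of the class show a correction from -4.2 kcal/mol to -1.5 kcal/mol, median -2.9 kcal/mol; this step's correction lies inside that range. The class's lesson for a further step: electronic barrier less 2.9 kcal/mol for the barrier in free energy; a margin of 1.4 kcal/mol covered at least four in five counted steps. Tried on this step: 6.6 kcal/mol with 2.9 kcal/mol taken off comes to 3.7 kcal/mol; the calculation gives 5.0 kcal/mol: 1.3 kcal/mol off, inside the margin. With the geometries unchanged, a better level, ωB97M-V/def2-TZVP, gives this step an electronic barrier of 16.6 kcal/mol.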